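`CC(=O)[N-:3]/[N+:8](C)=[N:4]/C(F)F.Br[C:7]#[CH:5]>>CC(=O)[N:3]1[N:8](C)[N:4](C(F)F)[C:7](Br)=[CH:5]1`

`CC(=O)[N-:3]/[N+:8](C)=[N:4]/C(F)F.CO[C:7]#[CH:5]>>CO[C:7]1=[CH:5][N:3](C(C)=O)[N:8](C)[N:4]1C(F)F`

One class holds both reactions shown: taken from left to right as drawn, either one is a 1,3-dipolar cycloaddition of an azimine to an alkyne.

The bromo member and the methoxy member start from the same azimine. Its three nitrogens run N3, N8, N4: N3 carries the acetyl group and a negative charge, N8 the methyl group and a positive charge, N4 the difluoromethyl group, and N4-N8 is drawn as a double bond. Beside it on the left-hand side stands a terminal alkyne, with C7 and C5 joined by a triple bond and a hydrogen on C5. On the right-hand side there is one neutral molecule, a five-membered ring of N3, N8, N4, C7 and C5. Two bonds are new there: N4-C7 and N3-C5. No link between two atoms is gone; N4-N8 drops to a single bond, the triple bond C7-C5 is a double bond on the right-hand side, and the two formal charges are absent there. The one group that changes between the members stands on C7: a bromine atom in the bromo member, and a methoxy group, bound through its oxygen, in the methoxy member. On each side that group sits directly on C7, an atom whose bonds change.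

What is compared throughout is the reaction energy at B3LYP-D3(BJ)/def2-SVP in the gas phase; a reaction energy is, for both members, the difference between the separate, relaxed molecules of the two sides, left-hand side subtracted from right-hand side; neither kind of energy has structures of its own: structures and harmonic frequencies are those of B3LYP-D3(BJ)/def2-SVP; a difference of 1.0 kcal/mol or less is too close to call; above that, the lower reaction energy is the more negative or less positive one; each free energy is that of ideal gases at 1 atm and 298.15 K; two molecules end as one in both reactions: translation and rotation are given up for vibration, a loss of entropy that the free energy counts and the electronic energy does not.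

The bromo member's reaction energy in electronic energy amounts to -74.1 kcal/mol, the methoxy member's to -75.1 kcal/mol, 1.0 kcal/mol from each other: no lower member is named.

In free energy the bromo member shows a reaction energy of -58.1 kcal/mol, the methoxy member one of -56.5 kcal/mol; the bromo member's reaction energy is the lower of the two, by 1.6 kcal/mol.

The methoxy member's reaction energy less the bromo member's equals the energy of an exchange on paper, in which the methoxy member's reaction runs forwards and the bromo member's backwards.

From electronic energy to free energy, +16.0 kcal/mol is the shift of the bromo member's reaction energy and +18.6 kcal/mol that of the methoxy member's; that takes the difference from -1.0 kcal/mol to +1.6 kcal/mol: a change of 2.6 kcal/mol.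

For 570 counted pairs from 377 reactions of the class, the median shift of a reaction energy is 17.1 kcal/mol in size, the median change of a difference 0.7 kcal/mol; eight in ten differences change by 1.3 kcal/mol or less; a lower member can be named in electronic energy in 447 pairs: in free energy the same member is lower in 418, the other in 1, and the call is too close in 28; this pair is one of the pairs counted for the class.

If a further pair from the class is to be judged, the difference in electronic energy is kept as the estimate in free energy, with 1.3 kcal/mol either way covering eight cases out of ten; the lower member stays the lower in 418 of 447 pairs that can be ranked; single reaction energies are shifted at least twice as much, 17.1 kcal/mol against 0.7 kcal/mol in the median; what is measured is the change of the kind of energy, not the error of the harmonic treatment.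

For this pair the rule is off by 2.6 kcal/mol, a miss outside the 1.3 kcal/mol that covers eight pairs in ten; the call is too close in electronic energy; in free energy the lower reaction energy belongs to the bromo member.

How often such an estimate holds was counted on some computed cases of the class; for further cases it may hold less often.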